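`[CH:6]#[N+:7][S-:8].c1cc([C:3]2=[CH:5]CCC2)ccn1`

What does it do to this cycloaddition when the group on C3 is a 4-pyridyl ring and when it is an isopropyl group?

Let us begin with the drawings. The small partner is `[CH:6]#[N+:7][S-:8]` in both reactions. The alkene is `[CH:5]1=[C:3](c2ccncc2)CCC1` in the one and `CC(C)[C:3]1=[CH:5]CCC1` in the other, and each holds its double bond inside a five-membered ring. That double bond joins C3 and C5. C3 carries the group that varies, and C5 carries a hydrogen. Two bonds form: C6 bonds to C3 and S8 bonds to C5, while C3-C5 drops to a single bond and C6-N7 drops from a triple to a double bond. The change sits directly on an atom that gains a bond.

From these structures alone, what would one expect? The forecaster reasoned that the 4-pyridyl ring would be conjugated with the alkene and would delocalize the character developing at C3 in the transition state. It also expected that ring to lower the empty orbital of the alkene and to tighten its interaction with the sulfur end of the partner. The forecaster thought that losing the conjugation at C3 would take back part of this gain. The isopropyl group should offer no conjugation, only an inductive push, and its methyls should press on the approaching partner. The forecaster concluded that the 4-pyridyl member would have the lower barrier, and it guessed a size for the gap.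

For the energies, what follows is electronic energy at ωB97M-V/def2-TZVP on geometries from B3LYP-D3(BJ)/def2-SVP in the gas phase wherever nothing else is named, with each barrier counted from the separated molecules. The blind forecast that the 4-pyridyl member would have the lower barrier holds: the barrier in electronic energy above the separated molecules at ωB97M-V/def2-TZVP//B3LYP-D3(BJ)/def2-SVP in the gas phase for the isopropyl member, 9.1 kcal/mol, is higher than that for the 4-pyridyl member, 6.9 kcal/mol. As to the size of the gap, the blind forecast of 2.5 kcal/mol for the gap by which the 4-pyridyl member would lie below the other, both barriers taken in electronic energy above the separated molecules at ωB97M-V/def2-TZVP//B3LYP-D3(BJ)/def2-SVP in the gas phase, came out 0.3 kcal/mol too large, which counts as a hit. The barrier in electronic energy above the separated molecules at ωB97M-V/def2-TZVP//B3LYP-D3(BJ)/def2-SVP in the gas phase of the 4-pyridyl member lies 2.2 kcal/mol below that of the isopropyl member.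

Now take each transition state and look at its bonds. The bond orders are of Wiberg's kind, in the IAO basis, at B3LYP-D3(BJ)/def2-SVP. The group sits on C3. The bond to ask about next is C6-C3, the one that ends on the carbon bearing the group. The two members are about the same in the mean share of their change in bond order that the two forming bonds have made and the share of its change in bond order that C6-C3 has made, all at the transition state. The bond at the other alkene carbon is S8-C5. S8-C5 has made 23% of its change in bond order at the transition state of the isopropyl member, and S8-C5 has made 28% of its change in bond order at the transition state of the 4-pyridyl member. At the transition state of the 4-pyridyl member, S8-C5 and C6-C3 are about equally far along.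

How evenly do the two forming bonds change in each member? The synchronicity at the transition state of the 4-pyridyl member, 0.99, is larger than that at the transition state of the isopropyl member, 0.89. And where on the path does each saddle point lie? The transition state is early in both members.

Where does the step end? The products are `C1=NS[C@H]2CCC[C@@]12c1ccncc1` for the 4-pyridyl member and `CC(C)[C@]12C=NS[C@H]1CCC2` for the isopropyl member. The reaction energy in electronic energy between the separate, relaxed molecules of the two sides at ωB97M-V/def2-TZVP//B3LYP-D3(BJ)/def2-SVP in the gas phase for the isopropyl member, -54.5 kcal/mol, is lower than that for the 4-pyridyl member, -51.6 kcal/mol.

The last comparison returns to the barriers. The barrier in electronic energy above the separated molecules at B3LYP-D3(BJ)/def2-SVP in the gas phase for the 4-pyridyl member, 2.7 kcal/mol, is lower than that for the isopropyl member, 4.1 kcal/mol.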